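`Fc1ccc([CH2:4][C:6][Cl:9])cc1`

The exam question asks how high the barrier of one step is and which numbers can stand for it.

C6 carries the chlorine Cl9 and a bond to C4, and nothing else. C4 carries a benzene ring with fluorine at the opposite ring position, and two hydrogens, one of them H4. The reaction as drawn is `Fc1ccc([CH2:4][C:6][Cl:9])cc1>>Fc1ccc(/[CH:4]=[CH:6]\[Cl:9])cc1`. H4 moves from C4 to C6: H4-C6 forms, H4-C4 breaks, and C4-C6 rises to a double bond. As drawn, from left to right, this step is a 1,2-shift of hydrogen in a singlet carbene.

How high does the saddle point stand above the reactant? How far does that figure move with the kind of energy, with the level of theory and with the medium?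

Unless something else is named, an energy here is an electronic energy at ωB97M-V/def2-TZVP on geometries from B3LYP-D3(BJ)/def2-SVP in the gas phase and a barrier is counted from the reactant at its lowest located minimum. The shift of H4 then faces a barrier of 9.9 kcal/mol in electronic energy above the reactant at its lowest located minimum at ωB97M-V/def2-TZVP//B3LYP-D3(BJ)/def2-SVP in the gas phase.

The bare electronic energy is the first of several kinds. Zero-point energy comes in next, and the step has a barrier of 8.3 kcal/mol in electronic energy with zero-point energy above the reactant at its lowest located minimum at ωB97M-V/def2-TZVP//B3LYP-D3(BJ)/def2-SVP in the gas phase. Enthalpy is the following kind, with a barrier of 8.0 kcal/mol in enthalpy above the reactant at its lowest located minimum at ωB97M-V/def2-TZVP//B3LYP-D3(BJ)/def2-SVP in the gas phase. Free energy in its harmonic form stands at a barrier of 8.7 kcal/mol in free energy (harmonic, 1 atm) above the reactant at its lowest located minimum at ωB97M-V/def2-TZVP//B3LYP-D3(BJ)/def2-SVP in the gas phase. A separate treatment of the low modes yields a barrier of 8.5 kcal/mol in free energy (low modes after Grimme, 1 atm) above the reactant at its lowest located minimum at ωB97M-V/def2-TZVP//B3LYP-D3(BJ)/def2-SVP in the gas phase. The standard state names the pressure or concentration at which each species is taken when a free energy is quoted, and for a dissolved species that is by convention a fixed molar concentration. With the molar standard state, the harmonic treatment yields a barrier of 8.7 kcal/mol in free energy (harmonic, 1 M) above the reactant at its lowest located minimum at ωB97M-V/def2-TZVP//B3LYP-D3(BJ)/def2-SVP in the gas phase. The low-mode treatment on the same standard state yields a barrier of 8.5 kcal/mol in free energy (low modes after Grimme, 1 M) above the reactant at its lowest located minimum at ωB97M-V/def2-TZVP//B3LYP-D3(BJ)/def2-SVP in the gas phase.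

Now the geometries stay and the level changes. Keeping the structures of the saddle point and of the minima on both sides as B3LYP-D3(BJ)/def2-SVP gave them, the barrier in electronic energy above the reactant at its lowest located minimum in the gas phase is 9.2 kcal/mol at B3LYP-D3(BJ)/def2-SVP, 10.0 kcal/mol at B3LYP/6-31G(d), 10.5 kcal/mol at B3LYP-D3(BJ)/6-31G(d), 7.5 kcal/mol at PBE0-D3(BJ)/def2-SVP and 9.9 kcal/mol at ωB97M-V/def2-TZVP. For the first alternative, from B3LYP-D3(BJ)/def2-SVP to B3LYP/6-31G(d)//B3LYP-D3(BJ)/def2-SVP the barrier, counted from the reactant at its lowest located minimum, moves by 0.8 kcal/mol: the two values count as about the same; both barriers are in electronic energy in the gas phase. For the second, from B3LYP-D3(BJ)/def2-SVP to B3LYP-D3(BJ)/6-31G(d)//B3LYP-D3(BJ)/def2-SVP the barrier, counted from the reactant at its lowest located minimum, rises by 1.3 kcal/mol; both barriers are in electronic energy in the gas phase. For the third, from B3LYP-D3(BJ)/def2-SVP to PBE0-D3(BJ)/def2-SVP//B3LYP-D3(BJ)/def2-SVP the barrier, counted from the reactant at its lowest located minimum, falls by 1.7 kcal/mol; both barriers are in electronic energy in the gas phase.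

Solvent enters last, as a continuum. With toluene, going from the gas phase to a conductor-like polarizable continuum model of toluene at B3LYP-D3(BJ)/def2-SVP, in electronic energy, moves the barrier, counted from the reactant at its lowest located minimum, by 0.5 kcal/mol: the two values count as about the same. With acetonitrile, going from the gas phase to a conductor-like polarizable continuum model of acetonitrile at B3LYP-D3(BJ)/def2-SVP, in electronic energy, moves the barrier, counted from the reactant at its lowest located minimum, by 1.0 kcal/mol: the two values count as about the same. A second continuum treatment of acetonitrile completes the series: going from the gas phase to the SMD (solvation model based on density) continuum model of acetonitrile at B3LYP-D3(BJ)/def2-SVP, in electronic energy, lowers the barrier, counted from the reactant at its lowest located minimum, by 1.7 kcal/mol.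

Where does the step lead? The step shows a -64.6 kcal/mol reaction energy in electronic energy between the minima at the two ends of the path at B3LYP-D3(BJ)/def2-SVP in the gas phase. The path closes with a -59.4 kcal/mol reaction energy in electronic energy between the minima at the two ends of the path at ωB97M-V/def2-TZVP//B3LYP-D3(BJ)/def2-SVP in the gas phase.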